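Step to work through, as drawn: `O=[N+]([O-])[C@H]1[C@H](C(F)(F)F)[C@@H:2]2[CH:8]=[CH:1][C@H:5]1[N:3]=[N:7]2>>O=[N+]([O-])[C@H]1[C@H](C(F)(F)F)[CH:2]=[CH:8][CH:1]=[CH:5]1.[N:3]#[N:7]`.

First look: the forecaster pictured the nitrogen bridge leaving as one dinitrogen molecule, while the carbon ring would unfold into a conjugated diene.

As drawn, from left to right, this step is a retro-Diels-Alder loss of dinitrogen from the bicyclic adduct of an azine and an alkene.

Now the drawing, atom by atom. The six-membered carbon ring holds C2, C8, C1 and C5 plus two saturated carbons, one with the nitro group and the other with the trifluoromethyl group. C8 and C1 carry the ring's double bond. The nitro-bearing carbon is joined to C5, and the trifluoromethyl-bearing carbon is joined to C2. N3 and N7 are double-bonded to each other and bridge C5 and C2. C5-N3 and N7-C2 break. On the product side C2-C8 and C5-C1 are drawn double, C8-C1 drops to a single bond, and N3-N7 is the triple bond of dinitrogen.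

The forecaster reasoned that dinitrogen should be an exceptionally stable fragment to lose. It reasoned that the conjugated diene should add to the driving force, and it expected a strongly exergonic step. The forecaster thought compounds of this unsaturated kind should be thermally fragile, because the remaining carbon-carbon double bond would make a concerted six-electron path available. The forecaster judged that the nitro and trifluoromethyl groups should have a small influence on the barrier, since neither would be conjugated with the breaking bonds. It thought their inductive pull might slow the departure a little and put the two cleavages slightly out of step. The forecaster inferred a single figure for the barrier from these points.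

On geometry, the forecaster expected both carbon-nitrogen bonds to stretch on the way to the saddle point. It expected C5-N3 to stretch a bit less than N7-C2, as the bond nearer the nitro-bearing carbon. The forecaster concluded that so exergonic a step should have an early transition state. It pictured the two bonds as stretched and not yet separated.

Now for what the calculation has.

The setting, unless another is named: free energy (low modes after Grimme, 1 atm), ωB97M-V/def2-TZVP//B3LYP-D3(BJ)/def2-SVP, the gas phase, with a barrier measured from the reactant at its lowest located minimum.

The saddle point of this step has a single imaginary frequency of 492i cm-1. The climb to it comes out as a 6.8 kcal/mol barrier at ωB97M-V/def2-TZVP//B3LYP-D3(BJ)/def2-SVP in the gas phase, in free energy (low modes after Grimme, 1 atm), above the reactant at its lowest located minimum.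

The blind forecast of 23.0 kcal/mol for the barrier in free energy (low modes after Grimme, 1 atm) above the reactant at its lowest located minimum at ωB97M-V/def2-TZVP//B3LYP-D3(BJ)/def2-SVP in the gas phase turned out 16.2 kcal/mol too high.

For the balance of the whole step, the calculation has a reaction energy of -54.9 kcal/mol at ωB97M-V/def2-TZVP//B3LYP-D3(BJ)/def2-SVP in the gas phase, in free energy (low modes after Grimme, 1 atm), between the separate, relaxed molecules of the two sides.

On to the breaking bonds, one at a time. The optimised reactant has C5-N3 at 1.53 Å at the reactant end of the path, and the saddle point has C5-N3 at 1.81 Å at the transition state.

The forecast of 2.05 Å for C5-N3 turned out 0.24 Å too long.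

The other side of the bridge starts with N7-C2 at 1.53 Å at the reactant end of the path, and the saddle point has N7-C2 at 1.81 Å at the transition state.

The forecast of 2.12 Å for N7-C2 turned out 0.31 Å too long.

Side by side, C5-N3 at the transition state, 1.81 Å, and N7-C2, 1.81 Å, are about the same. In the imaginary mode, C5-N3 makes up 53% of the stretching of the two breaking bonds in the imaginary mode, and N7-C2 makes up 47% of the stretching of the two breaking bonds in the imaginary mode.

Next, the electrons. By bond order is meant the Wiberg bond order in the IAO basis, by charge the IAO charge, at B3LYP-D3(BJ)/def2-SVP. The atom C5 carries a charge of -0.06 e on C5 at the reactant end of the path and a charge of -0.08 e on C5 at the transition state. Its neighbour N3 carries a charge of -0.10 e on N3 at the reactant end of the path and a charge of -0.07 e on N3 at the transition state.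

The bond orders at the saddle point cover the whole array of atoms. The carbon ring shows C5-C1 with a bond order of 1.23, C2-C8 with a bond order of 1.24 and C8-C1 with a bond order of 1.61. The nitrogen pair shows N3-N7 with a bond order of 2.32. The breaking bonds show C5-N3 with a bond order of 0.60 and N7-C2 with a bond order of 0.61.

The path runs in one stage, and along the path C5-N3 and N7-C2 change together. The saddle point has a synchronicity of 0.99 at the transition state. C5-N3 stands at 34% of its change in bond order at the transition state, and N7-C2 stands at 34% of its change in bond order.

Where the saddle point sits on the path: the blind forecast that the transition state would be early holds: the transition state is early.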